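`COCC1(COC)C[C:1](=[O+:5][O-:2])C1`

The bonds we have to watch are C1-O2 and C1-O5, and we write them out on the board in `COCC1(COC)C[C:1](=[O+:5][O-:2])C1>>COCC1(COC)C[C:1]2(C1)[O:5][O:2]2`. C1-O2 forms, a new bond from the outer oxygen back to the carbon. C1-O5 drops to a single bond. We see nothing drawn as breaking: the oxygen-oxygen bond stands in both structures. On the left, O5 carries the formal plus charge and O2 the formal minus; on the right, both charges are gone.

The step drawn here, read from left to right, is a closure of a carbonyl oxide to a dioxirane.

Let us look at what surrounds the reacting atoms. The reactant has a four-membered carbon ring, and the ring carbon across from the reacting centre bears two methoxymethyl groups. The product keeps that ring and adds a three-membered ring of one carbon and two oxygens, with the two rings sharing a single carbon.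

Now we go to the saddle point. How close has O2 come to C1 there? The optimised structure has a single imaginary frequency of 440i cm-1 and a C1-O2 distance of 1.97 Å at the transition state. Next to that we put the closed ring, with a C1-O2 distance of 1.38 Å at the product end of the path.

Charges are IAO charges and bond orders are Wiberg bond orders in the IAO basis, at B3LYP-D3(BJ)/def2-SVP. How much of the new bond exists at this point, and how much double-bond character does C1-O5 keep? We find a bond order of 0.36 for C1-O2 at the transition state and a bond order of 1.37 for C1-O5. C1-O2 has covered 12% of the way to its product bond order. Where does that put the saddle point between the two ends of the path? The transition state is early. Along the path the bonds change in one stage.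

What do the two closing atoms do with their charge on the way up? The path opens with C1 with a charge of 0.31 e at the reactant end of the path and O2 with a charge of -0.47 e. The saddle point then shows C1 with a charge of 0.43 e at the transition state and O2 with a charge of -0.43 e.

How high is the climb, then? For the energies, unless the sentence names something else, read every energy as electronic energy at M06-2X/def2-TZVP on geometries from B3LYP-D3(BJ)/def2-SVP in the gas phase and every barrier as measured from the minimum at the reactant end of the path. The calculation gives a barrier of 19.5 kcal/mol at M06-2X/def2-TZVP//B3LYP-D3(BJ)/def2-SVP in the gas phase, in electronic energy, above the minimum at the reactant end of the path. Does a polar continuum change the picture? The barrier, counted from the reactant at its lowest located minimum, moves by 0.1 kcal/mol on the way from the gas phase into the SMD (solvation model based on density) continuum model of acetonitrile, at B3LYP-D3(BJ)/def2-SVP, in electronic energy: the two values count as about the same.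

And where does the step end? The closure finishes with a reaction energy of -26.1 kcal/mol at M06-2X/def2-TZVP//B3LYP-D3(BJ)/def2-SVP in the gas phase, in electronic energy, between the minima at the two ends of the path.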